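Start with what hangs on the reacting carbons. The five-membered ring of `Cl[c:4]1o[cH:3][cH:1][cH:8]1` holds one oxygen, and that oxygen sits between C4 and C3. C4 carries the chlorine; C3 carries only a hydrogen. C8 and C1 are the two ring carbons between them, each with one hydrogen. The other molecule, `N#C[C:5](C#N)=[CH2:6]`, is a short alkene: C5 bears both cyano groups, and C6 is a plain methylene end.

The product `N#C[C:5]1(C#N)[C@:4]2(Cl)O[C@@H:3]([CH:1]=[CH:8]2)[CH2:6]1` tells which atoms have to meet. C4-C5 forms, and this joins the chlorine-bearing carbon to the carbon with the two cyano groups. C3-C6 forms as well, between the unsubstituted ring carbon and the methylene end. Inside the old ring, C4-C8 drops to a single bond, C1-C3 drops to a single bond, and C8-C1 rises to a double bond. C5-C6 drops to a single bond. The oxygen stays bonded to C4 and C3 and ends up as a bridge in the bicyclic product. At the saddle point the reacting atoms form a ring of six atoms.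

For a chemist planning this addition the questions are plain. How high is the climb from the two free molecules to that saddle point? How much does the answer depend on the level named beside it? What does the reaction give back once both bonds are closed?

A word on conventions before any energy: the level is B3LYP-D3(BJ)/def2-SVP in the gas phase and the energies are given in electronic energy, unless something else is named; a barrier is counted from the separated molecules. All structures come from that one optimisation, and the other levels are single points on them.

At the geometry's own level the step has a barrier of 6.1 kcal/mol in electronic energy above the separated molecules at B3LYP-D3(BJ)/def2-SVP in the gas phase. The product side comes with a -8.7 kcal/mol reaction energy in electronic energy between the separate, relaxed molecules of the two sides at B3LYP-D3(BJ)/def2-SVP in the gas phase.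

Next comes the first of the two single-point levels, which yields a barrier of 5.3 kcal/mol in electronic energy above the separated molecules at PBE0-D3(BJ)/def2-TZVP//B3LYP-D3(BJ)/def2-SVP in the gas phase. Set against the starting level, in electronic energy in the gas phase, the change from B3LYP-D3(BJ)/def2-SVP to PBE0-D3(BJ)/def2-TZVP//B3LYP-D3(BJ)/def2-SVP moves the barrier, counted from the separated molecules, by 0.8 kcal/mol, which counts as about the same. For the whole reaction this level returns a -13.8 kcal/mol reaction energy in electronic energy between the separate, relaxed molecules of the two sides at PBE0-D3(BJ)/def2-TZVP//B3LYP-D3(BJ)/def2-SVP in the gas phase.

The remaining level assigns the step a barrier of 12.5 kcal/mol in electronic energy above the separated molecules at ωB97X-D/def2-TZVP//B3LYP-D3(BJ)/def2-SVP in the gas phase. Its value for the overall change is a -9.6 kcal/mol reaction energy in electronic energy between the separate, relaxed molecules of the two sides at ωB97X-D/def2-TZVP//B3LYP-D3(BJ)/def2-SVP in the gas phase. As for the shift of the climb, in electronic energy in the gas phase, the change from B3LYP-D3(BJ)/def2-SVP to ωB97X-D/def2-TZVP//B3LYP-D3(BJ)/def2-SVP raises the barrier, counted from the separated molecules, by 6.4 kcal/mol.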